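In `C/[N:9]=[N+:7](\C)[N-:8]C(C)=O` a chain of three nitrogens carries the atoms that react. N8, at one end, bears the acetyl group and the formal negative charge. N7, in the middle, bears a methyl group and the formal positive charge, and a double bond joins it to N9, which bears the other methyl group. In `[CH:6]#[C:4]c1ccoc1` the triple bond stands between C4, which carries the furan ring, and C6, which carries a single hydrogen. No atom of the furan ring is labelled.

The reaction as drawn is `CC(=O)[N-:8]/[N+:7](C)=[N:9]/C.c1cc([C:4]#[CH:6])co1>>CC(=O)[N:8]1[N:7](C)[N:9](C)[C:4](c2ccoc2)=[CH:6]1`.

The labels fix the orientation of the two partners. N9, the end with the methyl group, meets C4, the carbon with the furan ring, and N8, the end with the acetyl group, meets C6. So two bonds form, N9-C4 and N8-C6, in the same step. N9-N7 drops to a single bond, and C4-C6 drops to a double bond. Both partners keep all their atoms: C6 keeps its hydrogen, C4 its furan ring, N8 its acetyl group, and N7 and N9 their methyl groups. The product is `CC(=O)[N:8]1[CH:6]=[C:4](c2ccoc2)[N:9](C)[N:7]1C`, in which no formal charge remains. Its ring runs through the three nitrogens in their old sequence, N8, N7 and N9, and closes through C4 and C6, which now share the double bond. Each nitrogen of that ring has three neighbours. At the saddle point the reacting atoms form a ring of five atoms, the same N8, N7, N9, C4 and C6.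

No structure was relaxed in a solvent: each number there rests on single points at the gas-phase geometries and is set against the gas phase; energies are electronic, at B3LYP-D3(BJ)/def2-SVP, the barrier counted from the complex of the two partners; 0.5 kcal/mol or less counts as about the same. The calculation gives this ring closure a barrier of 18.7 kcal/mol in the gas phase. For acetonitrile, the conductor-like model raises the barrier by 0.2 kcal/mol; SMD lowers it by 0.2 kcal/mol: both count as about the same as in the gas phase. For toluene, the conductor-like model leaves the barrier unchanged to the tenth of a kcal/mol; SMD lowers it by 0.9 kcal/mol: the first counts as about the same as in the gas phase. In the conductor-like model the barrier comes out about the same in acetonitrile and in toluene: 0.2 kcal/mol apart. By charge is meant the IAO charge. The labelled atoms are N8, N7 and N9 of the nitrogen chain and C4 and C6 of the triple bond; at them N9-C4 and N8-C6 form, N9-N7 drops to a single bond and C4-C6 drops to a double bond. At the transition state the labelled atoms bear 0.27 e less charge, signs aside, than at the reactant end of the path. In every 100 steps computed alike whose labelled atoms bear over 0.10 e less charge, signs aside, at the transition state, acetonitrile in the conductor-like model lowers the barrier in 31, raises it in 34 and leaves it about the same in 35: this step belongs to the 35 with about the same barrier; in SMD acetonitrile leaves this step's barrier about the same.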